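`FC(F)(F)c1ccc([C@H:7]([CH:3]=[CH2:4])[S:5][C:9]#[N:1])cc1>>FC(F)(F)c1ccc(/[CH:7]=[CH:3]/[CH2:4][N:1]=[C:9]=[S:5])cc1`

`C1CCC([C@@H:7]([CH:3]=[CH2:4])[S:5][C:9]#[N:1])C1>>C1CCC(/[CH:7]=[CH:3]/[CH2:4][N:1]=[C:9]=[S:5])C1`

As drawn, from left to right, either reaction is a [3,3]-sigmatropic rearrangement of an allylic cyanate or thiocyanate to an isocyanate or isothiocyanate.

One group separates the two structures: the substituent on C7, a 4-(trifluoromethyl)phenyl ring in the 4-(trifluoromethyl)phenyl member and a cyclopentyl ring in the cyclopentyl member. This group stands directly on C7, a reacting atom. The aromatic ring of the 4-(trifluoromethyl)phenyl member is attached to C7 through one ring carbon, and its trifluoromethyl group stands further off, para to that attachment. The five-membered carbocycle of the cyclopentyl member is likewise attached to C7 through one ring carbon.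

Each reactant is a secondary allylic thiocyanate. Besides its substituent, C7 carries one hydrogen, a vinyl group made up of C3 and the terminal methylene carbon C4, and S5. S5 is bonded to C9, the carbon of the cyano group, and N1 is the nitrogen of that group. In both reactions the bond N1-C4 forms and the bond S5-C7 breaks. C3-C4 drops to a single bond, while C7-C3 rises to a double bond and C9-S5 rises to a double bond. N1-C9 is drawn as a triple bond in the reactant and as a double bond in the product. Each product is an allylic isothiocyanate: C4 is a methylene carbon bonded to N1, and the alkene between C7 and C3 is drawn trans.

The numbers compared are barriers at B3LYP-D3(BJ)/def2-SVP in the gas phase; for either member a barrier is the height above the reactant at its lowest located minimum; a gap is called only where it is larger than 1.0 kcal/mol; both kinds of energy rest on the geometries computed at B3LYP-D3(BJ)/def2-SVP, and the harmonic frequencies are computed there too; the free energies are for 298.15 K, each molecule taken as an ideal gas at 1 atm.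

In electronic energy the barrier is 12.3 kcal/mol for the 4-(trifluoromethyl)phenyl member and 16.3 kcal/mol for the cyclopentyl member; the gap is 4.0 kcal/mol, and the lower barrier is the 4-(trifluoromethyl)phenyl member's.

The 4-(trifluoromethyl)phenyl member's barrier stands at 12.8 kcal/mol and the cyclopentyl member's at 17.1 kcal/mol in free energy, a gap of 4.3 kcal/mol with the 4-(trifluoromethyl)phenyl member as the lower.

The 4-(trifluoromethyl)phenyl member's barrier moves by +0.5 kcal/mol from electronic energy to free energy, the cyclopentyl member's by +0.8 kcal/mol; the gap between the two, counted as the cyclopentyl member's barrier less the 4-(trifluoromethyl)phenyl member's, changes from +4.0 kcal/mol to +4.3 kcal/mol, by 0.3 kcal/mol.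

Across 206 counted pairs of 148 reactions in this class, a gap moves by 0.4 kcal/mol in the median where a barrier moves by 0.6 kcal/mol (sizes alone), and by 1.1 kcal/mol or less in eight pairs of ten; of the 141 pairs whose gap is called in electronic energy, the order is kept in free energy by 125, turned round by none and too close to call for 16; this pair is among those counted.

With a further pair of the class in view, the estimate of the gap in free energy is the gap in electronic energy, to within 1.1 kcal/mol in eight cases of ten; the barriers themselves move somewhat further: 0.6 kcal/mol in the median against 0.4 kcal/mol, less than twice as far; the 1.1 kcal/mol comes from the spread of the gaps' moves and holds nothing of the error of the harmonic treatment.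

The gap of this pair moves by 0.3 kcal/mol, which lies within the 1.1 kcal/mol of eight in ten; and the order stands: the lower barrier is the 4-(trifluoromethyl)phenyl member's in electronic energy and in free energy.

How often such an estimate holds was counted on some computed cases of the class; for further cases it may hold less often.

With the geometries unchanged, a better level, ωB97M-V/def2-TZVP, gives electronic barriers of 22.7 kcal/mol for the 4-(trifluoromethyl)phenyl member and 24.8 kcal/mol for the cyclopentyl member.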